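`O=C/[CH:6]=[CH:1]/[CH:2]=[CH:8]/CCC[CH:7]=[CH2:3]`

Start with what sits where. An aldehyde group hangs on C6, one end of a chain of four carbons, C6, C1, C2 and C8, with double bonds at C1-C6 and C8-C2. From C8 a tether of three methylene carbons runs to C7, and C7 carries a double bond to C3, a methylene end. The step as drawn is `O=C/[CH:6]=[CH:1]/[CH:2]=[CH:8]/CCC[CH:7]=[CH2:3]>>O=C[C@H:6]1[CH2:3][C@H:7]2CCC[C@H:8]2[CH:2]=[CH:1]1`. As drawn, from left to right, this step is an intramolecular Diels-Alder reaction.

Two bonds form, C8-C7 and C6-C3. C1-C6, C8-C2 and C7-C3 each drop to a single bond, and C2-C1 rises to a double bond. The drawn product holds a six-membered ring fused to a five-membered ring, and it keeps the aldehyde group.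

From the structures the forecaster expected the aldehyde group to pull electron density out of the chain, but mistakenly took it to pull most strongly from C6, when by conjugation it pulls mainly from C1 and C8. The forecaster reasoned that C3 would be the more electron-rich end of the alkene. It expected C6-C3 to change before C8-C7 despite the tether bringing C7 and C8 close. The forecaster pictured one continuous motion with no intermediate, and it expected a single stage. The forecaster judged that conjugation with the aldehyde group and the tether would ease the barrier somewhat, while it thought the plain alkene would offer only a moderate polarity match. The forecaster concluded that the transition state would be central, like neither the reactant nor the product.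

Now to the calculation. For the numbers that come next, energies are given in electronic energy at B3LYP-D3(BJ)/def2-SVP in the gas phase and a barrier is counted from the minimum at the reactant end of the path, unless something else is named. Likewise, by bond order is meant the Wiberg bond order in the IAO basis, by charge the IAO charge. The saddle point of the calculation is cis at the ring fusion and s-trans at the carbonyl group on C6.

Where does the transition state lie? 47% of the stretch of the path in which the bonds change lies before the transition state. The blind forecast that the transition state would be central does not hold: at the transition state the two forming bonds stand, on average, at 38% of their change in bond order; under 40% counts as early and over 60% as late, so it is early; the per cent of the stretch measures something else, the place on the way. At the transition state, C6-C3 and C8-C7 are about equally far along.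

How high is the barrier? The calculation gives a 23.7 kcal/mol barrier at ωB97M-V/def2-TZVP//B3LYP-D3(BJ)/def2-SVP in the gas phase, in electronic energy, above the minimum at the reactant end of the path. Beside it stands a 19.5 kcal/mol barrier at B3LYP-D3(BJ)/def2-SVP in the gas phase, in electronic energy, above the minimum at the reactant end of the path. The blind forecast of 22.0 kcal/mol for the barrier in electronic energy above the minimum at the reactant end of the path at B3LYP-D3(BJ)/def2-SVP in the gas phase came out 2.5 kcal/mol too high.

Now the two forming bonds, C8-C7 and C6-C3, are the ones to watch. 51% of the way along the stretch of the path in which the bonds change, the electronic energy at B3LYP-D3(BJ)/def2-SVP in the gas phase lies 19.2 kcal/mol above the minimum at the reactant end of the path; C8-C7 measures 2.18 Å (bond order 0.44), C6-C3 measures 2.16 Å (0.44).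

Do C8-C7 and C6-C3 change one after the other, or side by side? The blind forecast that C6-C3 would change before C8-C7 along the path does not hold: along the path C8-C7 and C6-C3 change together. C8-C7 has made half of its change by 54% of the stretch of the path in which the bonds change, and C6-C3 has made half of its change by 55% of that stretch.

On the overall shape of the path, the blind forecast that the path would run in one stage holds: the path runs in one stage.

Then C8-C7 and C6-C3 come up once more. 99% of the way along the stretch of the path in which the bonds change, the electronic energy at B3LYP-D3(BJ)/def2-SVP in the gas phase lies 18.9 kcal/mol below the minimum at the reactant end of the path; C8-C7 measures 1.66 Å (bond order 0.93), C6-C3 measures 1.65 Å (0.93). The path goes on beyond the point at 99% of that stretch: the energy there is still 11.2 kcal/mol above the minimum at the product end of the path. The step has a reaction energy of -30.1 kcal/mol at B3LYP-D3(BJ)/def2-SVP in the gas phase, in electronic energy, between the minima at the two ends of the path.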